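Which bonds change when this nitrile imine becomes an azine, and what barrier does the calculation give for the step?

Start with what sits on the reacting atoms in `C[C:1]([CH3:10])=[CH:2][N-:4][N+:9]#[C:8]c1ccc([N+](=O)[O-])cc1>>C[C:1](=[CH2:10])/[CH:2]=[N:4]\[N:9]=[CH:8]\c1ccc([N+](=O)[O-])cc1`: C8 bears a para-nitrophenyl group, and C1 bears two methyl groups, one of them built on C10, which holds H10.

The step drawn here, read from left to right, is a [1,6] shift of hydrogen from a methyl group, cis to the dipole on the far carbon of the vinyl group, to the nitrile carbon of an N-vinyl nitrile imine, giving an azine. This shift is one of two rival steps of this nitrile imine, and this calculation does not show it to beat the other, ring closure to a 4H-pyrazole.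

Take the reactant atom by atom. C1 is double-bonded to C2, which carries one hydrogen and is joined to N4. N4 bears the negative charge and is joined to N9, and N9 bears the positive charge and is triple-bonded to C8. The chain from C10 to C8 is six heavy atoms long, running through C1, C2, N4 and N9. C10 starts with three hydrogens, and C8 starts with none.

Now the product, the azine. The C10-H10 bond breaks and the H10-C8 bond forms, so H10 passes from C10 to C8, and C8 ends up with one hydrogen. C10, with two hydrogens left, becomes a methylene end: C10-C1 rises to a double bond. C1-C2 drops to a single bond, and C2-N4 rises to a double bond. N9-C8 drops from a triple bond to a double bond. N4 and N9 carry no formal charge in the product.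

A barrier is counted from the reactant at its lowest located minimum; one level serves throughout, B3LYP-D3(BJ)/def2-SVP, and the energies are electronic; a solvent model enters by single points alone, on the geometries optimised in the gas phase. For this step the calculation gives a barrier of 26.7 kcal/mol in the gas phase and of 26.5 kcal/mol in a conductor-like polarizable continuum model of toluene: a change of -0.2 kcal/mol. Looking at all 99 counted steps of this class, the median of the shifts is -0.3 kcal/mol, and -0.5 kcal/mol to -0.1 kcal/mol is the span of eight in ten; this step, itself counted, lies within that span. With a further step of the class in view, take 0.3 kcal/mol off its barrier in the gas phase to estimate the one in the conductor-like model of toluene, plus or minus 0.2 kcal/mol, the farthest that the span runs from its median; the margin is on the shift alone, not on how true the continuum model is; with 0.2 kcal/mol of margin on 0.3 kcal/mol, eight cases of ten share the sign of the shift, while its size runs from -0.5 kcal/mol to -0.1 kcal/mol: which way is settled, how far is not. Taking this step as the case, 26.7 kcal/mol less 0.3 kcal/mol is 26.4 kcal/mol; the calculation in the conductor-like model of toluene gives 26.5 kcal/mol; the gap, 0.1 kcal/mol, lies inside the margin; without the 0.3 kcal/mol of the rule the gap is 0.2 kcal/mol.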